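The ring in which the bonds change holds six atoms at the saddle point of `Fc1cccc(/[CH:8]=[CH:5]/[O:7][CH2:9][CH:4]=[CH2:1])c1>>Fc1cccc([C@@H:8]([CH2:1][CH:4]=[CH2:9])[CH:5]=[O:7])c1`, and its shape there is a boat. Read around that ring, the atoms run C8, C5, O7, C9, C4, C1, and the link from C1 back to C8 is the bond being made. The reactant as drawn is an ether and holds these atoms as an open chain. O7 carries C5 on one side and C9 on the other. C5 is double-bonded to C8, and C8 bears one hydrogen and a phenyl ring with a fluorine in the meta position; the aryl ring and O7 are drawn trans across that double bond. C9 is a methylene carbon joined to C4, and C4 is double-bonded to the terminal methylene carbon C1. The chain therefore has an alkene carbon at each end, C8 and C1.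

Now the bonds. C8-C1 forms, and O7-C9 breaks. C5-O7 rises to a double bond, and C8-C5 drops to a single bond, so C5 becomes an aldehyde carbon and O7 stays bonded to C5 alone. At the other end of the chain, C9-C4 rises to a double bond and C4-C1 drops to a single bond. The alkene has thus shifted: C9, which held the oxygen, is now the terminal methylene carbon, and C1 is a methylene carbon between C4 and C8. Each of the six atoms stands at two of the changing bonds, and all of these changes belong to the same step. The fluorine-bearing ring lies outside the six atoms, and none of its bonds changes. In the product, C8 is a stereocentre carrying hydrogen, the aryl ring, C5 and C1.

How high is the barrier to this reorganisation? Energies are electronic, at B3LYP-D3(BJ)/def2-SVP; the barrier is counted from the minimum at the reactant end of the path; each number in a solvent rests on single points at the gas-phase geometries and is set against the gas phase; 0.5 kcal/mol or less counts as about the same. For this rearrangement the calculation gives a barrier of 29.5 kcal/mol in the gas phase. Acetonitrile lowers the barrier by 1.0 kcal/mol in the conductor-like model and lowers it by 0.6 kcal/mol in SMD. Toluene lowers the barrier by 0.5 kcal/mol in the conductor-like model and lowers it by 0.4 kcal/mol in SMD: both count as about the same as in the gas phase. In the conductor-like model the barrier comes out about the same in acetonitrile and in toluene: 0.5 kcal/mol apart. By charge is meant the IAO charge. The labelled atoms are C1, C4, C5, O7, C8 and C9, the six atoms of the chain as drawn, and at them C8-C1 forms, O7-C9 breaks, C5-O7 and C9-C4 rise to double bonds, and C8-C5 and C4-C1 drop to single bonds. Signs aside, the labelled atoms bear 0.20 e more charge at the transition state than at the reactant end of the path. In every 100 steps computed alike whose labelled atoms bear over 0.10 e more charge, signs aside, at the transition state, acetonitrile in the conductor-like model lowers the barrier in 64, raises it in 16 and leaves it about the same in 20: this step belongs to the 64 with the lower barrier; in SMD acetonitrile lowers this step's barrier.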